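`O=[C:1]1[CH2:2][C@:5](c2ccccc2)(C2CCC2)[O:6]1`

On C5 sit a phenyl group and a cyclobutyl group, its ring neighbours are the methylene carbon C2 and the oxygen O6, and C1 carries the exocyclic carbonyl oxygen: `O=[C:1]1[CH2:2][C@:5](c2ccccc2)(C2CCC2)[O:6]1>>O=[C:1]=[CH2:2].c1ccc([C:5](C2CCC2)=[O:6])cc1`.

As drawn, from left to right, this step is a [2+2] cycloreversion of a beta-lactone to a ketene and a carbonyl compound.

What is the reactant? In `O=[C:1]1[CH2:2][C@:5](c2ccccc2)(C2CCC2)[O:6]1` the four ring atoms run C1, C2, C5, O6 and back to C1. C1 is the carbonyl carbon of a cyclic ester, bonded to the ring oxygen O6 and to C2. C2 bears two hydrogens and links C1 to C5. C5 bears four different groups, namely C2, O6, the phenyl group and the cyclobutyl group, and it is the one stereocentre of the molecule.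

Which groups stay out of the bond changes? The phenyl group and the cyclobutyl group stay bonded to C5, and the cyclobutyl ring stays closed. The exocyclic oxygen stays on C1. The two hydrogens stay on C2.

Which bonds break? C2-C5 breaks, and O6-C1 breaks. These two ring bonds share no atom, so the ring parts into two pieces: one holds C1 and C2, the other holds C5 and O6.

What is new in the two products? C2-C1 rises to a double bond, and C5-O6 rises to a double bond. The first product is the ketene `[CH2:2]=[C:1]=O`, in which C1 bears two double bonds, one to C2 and one to its oxygen, and C2 is a methylene end. The second product is the ketone `[O:6]=[C:5](c1ccccc1)C1CCC1`, in which C5 is a carbonyl carbon bearing the phenyl group and the cyclobutyl group, and the stereocentre at C5 is lost.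

B3LYP-D3(BJ)/def2-SVP for energies, geometries and harmonic frequencies alike, an ideal gas at 298.15 K and 1 atm; in this class one molecule passes through the saddle point, and barriers count from the reactant at its lowest located minimum. Added here are the changes in zero-point energy and thermal enthalpy and the entropy term, which is minus the temperature times the change in entropy. 46.5 kcal/mol in electronic energy, 44.1 kcal/mol in free energy: a correction of -2.4 kcal/mol. One molecule keeps its translation and nearly all its rotation: the entropy term alone comes to -0.2 kcal/mol. 166 reactions of the class are counted: their median correction is -3.4 kcal/mol, and four of five run from -4.2 kcal/mol to -2.7 kcal/mol; here it lies over that range. For a further reaction of the class: its electronic barrier less 3.4 kcal/mol, margin 0.8 kcal/mol: enough in at least four of five counted reactions. For this reaction the median correction gives 43.1 kcal/mol, the computed barrier 44.1 kcal/mol: a gap of 1.0 kcal/mol, outside the margin. On the same geometries the more reliable ωB97M-V/def2-TZVP gives this step an electronic barrier of 53.9 kcal/mol.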